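Two bonds have to be broken in `O=C[C:5]1=[C:6](Cl)[CH2:7][S:2](=O)(=O)[CH2:4]1>>O=C[C:5]([C:6](Cl)=[CH2:7])=[CH2:4].O=[S:2]=O`, C7-S2 and C4-S2, and none has to be made between atoms that start apart. The reactant is a neutral five-membered ring of four carbons and one sulfur, a cyclic sulfone whose sulfur carries two oxo oxygens. C6-C5 is the ring's one carbon-carbon double bond, and neither C5 nor C6 carries a hydrogen. S2 stands between the methylene carbons C4 and C7; C4 lies next to C5, which bears a formyl group, and C7 lies next to C6, which bears a chlorine atom. S2 leaves the ring with its two oxygens as sulfur dioxide. C7-C6 rises to a double bond and C5-C4 rises to a double bond, and C6-C5 drops to a single bond. The carbon product is an open-chain diene in which C4 and C7 are terminal methylene carbons, each now bearing no sulfur. Of this reaction's class 34 reactions are computed by us and summarised on a card (the numbers of one class's reactions, counted together); each is, as drawn, a cheletropic loss of sulfur dioxide from a 3-sulfolene to a diene; without exception they start from a 3,4-disubstituted 3-sulfolene with a chloro, methoxy, methoxycarbonyl or trifluoromethyl group on a double-bond carbon of the ring; each holds 9 to 13 non-hydrogen atoms in all. From member to member of the card the group on the other double-bond carbon changes. Electronic energies throughout, at ωB97M-V/def2-TZVP//B3LYP-D3(BJ)/def2-SVP in the gas phase; barriers are measured from the minimum at the reactant end of the path. Eight of ten barriers of the card lie between 30.8 kcal/mol and 35.3 kcal/mol; the median is 33.9 kcal/mol. The card's test on itself: each member is left out in turn and given the median of the others; the mean absolute error is 1.7 kcal/mol, and 68% of the estimates lie within two kcal/mol. Without this reaction in the count the card's median, its estimate, is 33.7 kcal/mol. This reaction's calculated barrier is 35.5 kcal/mol. Held against the range that eight in ten of the card's barriers fill, this barrier lies over its upper end. The estimate is 1.8 kcal/mol too low; this miss is about as large as the card's mean error, 1.7 kcal/mol. For the two breaking bonds the card keeps two counts: one of the shorter and one of the longer in each reaction; at the saddle point, for the shorter breaking bond (C7-S2 here) eight of ten of the card's reactions have 2.07 Å to 2.23 Å, the card estimates 2.19 Å, and the calculation gives 2.34 Å; for the longer breaking bond (C4-S2 here) eight of ten of the card's reactions have 2.36 Å to 2.42 Å, the card estimates 2.40 Å, and the calculation gives 2.37 Å.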